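The thought that comes first on seeing `N#C[C:9]1=[C:2](c2ccncc2)[O:6][C:8](=[O:7])[C:5]1=[O:10]>>N#C[C:9]([C:2](c1ccncc1)=[O:6])=[C:5]=[O:10].[C-:8]#[O+:7]` is of a ring carbon leaving with its oxygen as carbon monoxide. The step drawn here, read from left to right, is a loss of carbon monoxide from a furan-2,3-dione to an alpha-oxoketene.

The ring holds five atoms: C9, C2, O6, C8 and C5. C9 carries the cyano group and C2 the pyridyl ring, while C8 and C5 carry the carbonyl oxygens O7 and O10. To let C8 go, two bonds break, O6-C8 and C8-C5. In the open chain C9-C2 drops to a single bond, C5-C9 rises to a double bond in the ketene, and O6-C2 rises to a double bond in the new ketone, while in the departing carbon monoxide C8-O7 rises to a triple bond.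

The forecaster reasoned that a bond between two carbonyl carbons should be weak and polarised. That bond, C8-C5, should stretch first and farthest. O6-C8 was thought to be an ester-type bond with some double-bond character from the oxygen lone pair. It should therefore trail and stay shorter at the transition state. The cyano group was thought to spread the negative charge on the ketene fragment. The pyridyl ring should help through conjugation with the new ketone. Both should lower the barrier against a ring without them. From this the forecaster inferred a figure for the barrier and a figure for each of the two stretched bonds. The forecaster assumed that very stable carbon monoxide would pull the reaction along. Losing the ring conjugation and building a cumulated ketene should push back and keep the reaction near thermoneutral. The transition state should then sit roughly midway, with both bonds stretched but unbroken. The forecaster concluded that it would be central, with neither fragment formed yet and the ring no longer intact.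

On energy, here the level is B3LYP-D3(BJ)/def2-TZVP//B3LYP-D3(BJ)/def2-SVP in the gas phase, energies are told in electronic energy and a barrier is measured from the reactant at its lowest located minimum, save where something else is named. The first figure for the climb is a barrier of 31.3 kcal/mol at B3LYP-D3(BJ)/def2-SVP in the gas phase, in electronic energy, above the reactant at its lowest located minimum. A solvent enters next. Going from the gas phase to a conductor-like polarizable continuum model of toluene at B3LYP-D3(BJ)/def2-SVP, in electronic energy, raises the barrier, counted from the reactant at its lowest located minimum, by 1.1 kcal/mol. Going from the gas phase to the SMD (solvation model based on density) continuum model of toluene at B3LYP-D3(BJ)/def2-SVP, in electronic energy, raises the barrier, counted from the reactant at its lowest located minimum, by 2.5 kcal/mol. A second solvent comes in the same two models. Going from the gas phase to a conductor-like polarizable continuum model of acetonitrile at B3LYP-D3(BJ)/def2-SVP, in electronic energy, raises the barrier, counted from the reactant at its lowest located minimum, by 2.1 kcal/mol. Going from the gas phase to the SMD (solvation model based on density) continuum model of acetonitrile at B3LYP-D3(BJ)/def2-SVP, in electronic energy, raises the barrier, counted from the reactant at its lowest located minimum, by 3.7 kcal/mol. Back on the isolated molecule, the same structures yield a barrier of 29.7 kcal/mol at B3LYP-D3(BJ)/6-31G(d)//B3LYP-D3(BJ)/def2-SVP in the gas phase, in electronic energy, above the reactant at its lowest located minimum. Next comes a barrier of 31.1 kcal/mol at M06-2X/6-31G(d)//B3LYP-D3(BJ)/def2-SVP in the gas phase, in electronic energy, above the reactant at its lowest located minimum. Then comes a barrier of 38.0 kcal/mol at PBE0-D3(BJ)/def2-SVP//B3LYP-D3(BJ)/def2-SVP in the gas phase, in electronic energy, above the reactant at its lowest located minimum. The figure this account rests on is a barrier of 27.2 kcal/mol at B3LYP-D3(BJ)/def2-TZVP//B3LYP-D3(BJ)/def2-SVP in the gas phase, in electronic energy, above the reactant at its lowest located minimum. The blind forecast of 31.0 kcal/mol for the barrier in electronic energy above the reactant at its lowest located minimum at B3LYP-D3(BJ)/def2-TZVP//B3LYP-D3(BJ)/def2-SVP in the gas phase lies 3.8 kcal/mol over the calculated value.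

Now the two ring bonds at the saddle point. The ring opens on the oxygen side from O6-C8 at 1.40 Å at the reactant end of the path to O6-C8 at 2.19 Å at the transition state. The forecast of 1.80 Å for O6-C8 is 0.39 Å shorter than the calculated value. On the carbon side the optimised structures have C8-C5 at 1.55 Å at the reactant end of the path and C8-C5 at 2.17 Å at the transition state. The forecast of 2.05 Å for C8-C5 is 0.12 Å shorter than the calculated value and counts as a hit.

Lengths tell only part of what a chemist wants from this structure, and by bond order is meant the Wiberg bond order in the IAO basis, by charge the IAO charge, at B3LYP-D3(BJ)/def2-SVP. Along the chain the saddle point has a bond order of 1.67 for O6-C2 at the transition state and a bond order of 1.09 for C9-C2. The ketene part has a bond order of 1.37 for C5-C9 and a bond order of 2.05 for C5-O10. The leaving fragment has a bond order of 2.45 for C8-O7.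

The atoms can be followed as well. Oxygen O6 carries -0.30 e on O6 at the reactant end of the path and -0.39 e on O6 at the transition state. The departing carbon carries 0.47 e on C8 at the reactant end of the path and 0.25 e on C8 at the transition state. Its neighbour carries 0.31 e on C5 at the reactant end of the path and 0.47 e on C5 at the transition state.

That leaves the two breaking bonds themselves. The bond order of C8-C5 at the transition state, 0.29, is larger than that of O6-C8, 0.17. Along the path O6-C8 changes before C8-C5, and along the path the bonds change in one stage. O6-C8 is further along than C8-C5 at the transition state. How far has each come? O6-C8 has made 83% of its change in bond order at the transition state, and C8-C5 has made 67% of its change in bond order. The forecast that C8-C5 would lead and O6-C8 would trail does not hold. On average the two breaking bonds stand at 75% of their change in bond order, with a synchronicity of 0.90 at the transition state. The blind forecast that the transition state would be central does not hold: the transition state is late.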